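Here is the step for today, and I want you to look at it before any number: `COC(=O)[N:8]=[N+:2]=[N-:5].C[C:4]#[C:7]C1CCC1>>COC(=O)[n:8]1[n:2][n:5][c:7](C2CCC2)[c:4]1C`. The forecaster reasoned at once that the ester group on N8 would draw electron density from the azide and make it the electrophilic partner. What about the alkyne? Its two alkyl groups should raise its filled orbital, and that pairing should favour a moderately low intrinsic barrier. The forecaster argued that an internal alkyne with no activating group would still react sluggishly. The forecaster judged that two molecules becoming one would add a large entropic cost to the free-energy barrier.

Which new bond should be the shorter one? The forecaster mistook the substituted nitrogen N8 for the electrophilic site, which in an azide is the terminal nitrogen, and reasoned that N8-C4, to the methyl-bearing carbon, would be shorter. The forecaster expected contact with the cyclobutyl group on C7 to keep N5-C7 longer. And the look of the transition state? The forecaster reasoned that a strongly exergonic step would still need substantial bond formation, with both distances far from their final ring values. It concluded that the transition state would be central.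

Now put that reasoning aside and read the drawing with me. The step drawn here, read from left to right, is a 1,3-dipolar cycloaddition of an azide to an alkyne. Partner A is `COC(=O)[N:8]=[N+:2]=[N-:5]`, which bears N2, N5 and N8, and partner B is `C[C:4]#[C:7]C1CCC1`, which bears C4 and C7. N8 carries the ester group, N5 is the terminal nitrogen, C4 carries the methyl group and C7 carries the cyclobutyl group. N8-C4 and N5-C7 are the two bonds that form, so a ring of five atoms closes, made of N8, N2, N5, C7 and C4.

Go straight to the saddle point, where you meet that same ring of five reacting atoms. Take N8-C4 to begin with: the optimised structure has an N8-C4 distance of 2.28 Å at the transition state. The forecast of 2.14 Å for N8-C4 turned out 0.14 Å too short, which counts as a hit. Across the ring, the same structure has an N5-C7 distance of 2.13 Å. The forecast of 2.26 Å for N5-C7 turned out 0.13 Å too long, which counts as a hit. Side by side, N8-C4 at the transition state, 2.28 Å, is longer than N5-C7, 2.13 Å. So the guess that N8-C4 would be the shorter new bond does not hold. The closed ring then has an N8-C4 distance of 1.38 Å at the product end of the path and an N5-C7 distance of 1.38 Å.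

For the next question you need a convention: by bond order is meant the Wiberg bond order in the IAO basis, by charge the IAO charge, at B3LYP-D3(BJ)/def2-SVP. So how far have the two new bonds come? The saddle point has a bond order of 0.22 for N8-C4 at the transition state and a bond order of 0.31 for N5-C7. The azide and the alkyne bring bonds of their own, and these stand at a bond order of 1.37 for N8-N2, a bond order of 2.15 for N2-N5 and a bond order of 2.44 for C4-C7. Now put the new bonds on a scale: N8-C4 has covered 19% of the way to its product bond order, and N5-C7 has covered 25% of the way to its product bond order. On average the two forming bonds stand at 22% of their change in bond order. Along the path the bonds change in one stage. As to the look of the saddle point, the blind forecast that the transition state would be central does not hold: this is an early transition state.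

What of the frontier orbitals? The gap from the HOMO of partner A to the LUMO of partner B at B3LYP-D3(BJ)/def2-SVP, 9.4 eV, is larger than the gap from the HOMO of partner B to the LUMO of partner A at B3LYP-D3(BJ)/def2-SVP, 5.2 eV. And where does the charge go? Partner A has taken up 0.13 e of charge at the transition state, and partner B has given up 0.13 e of charge at the transition state.

Now you are ready for energies, and you need the ground rules for them. The level is ωB97M-V/def2-TZVP//B3LYP-D3(BJ)/def2-SVP in the gas phase, the energies are given in free energy (low modes after Grimme, 1 atm) and a barrier is counted from the separated molecules, unless something else is named. Split the saddle point into its two partners and look at the cost of each. The 22.3 kcal/mol of electronic energy to distort partner A, the 8.7 kcal/mol of electronic energy to distort partner B and the electronic interaction energy of -16.9 kcal/mol between them add up to the barrier of 14.1 kcal/mol in electronic energy above the separated molecules at B3LYP-D3(BJ)/def2-SVP in the gas phase. Does the medium shift the climb? At B3LYP-D3(BJ)/def2-SVP, in electronic energy, the SMD (solvation model based on density) continuum model of acetonitrile in place of the gas phase raises the barrier, counted from the separated molecules, by 1.6 kcal/mol. Where does the path end? The whole step comes with a -47.6 kcal/mol reaction energy between the separate, relaxed molecules of the two sides, in free energy (low modes after Grimme, 1 atm) at ωB97M-V/def2-TZVP//B3LYP-D3(BJ)/def2-SVP in the gas phase. So how high is the climb itself? Keeping the structures of the saddle point and of the minima on both sides as B3LYP-D3(BJ)/def2-SVP gave them, the barrier in free energy (low modes after Grimme, 1 atm) above the separated molecules in the gas phase is 28.0 kcal/mol at B3LYP-D3(BJ)/def2-SVP, 31.8 kcal/mol at PBE0-D3(BJ)/def2-TZVP, 34.4 kcal/mol at ωB97X-D/6-311+G(d,p), 33.0 kcal/mol at ωB97X-D/def2-SVP and 34.7 kcal/mol at ωB97M-V/def2-TZVP. The blind forecast of 31.0 kcal/mol for the barrier in free energy (low modes after Grimme, 1 atm) above the separated molecules at ωB97M-V/def2-TZVP//B3LYP-D3(BJ)/def2-SVP in the gas phase turned out 3.7 kcal/mol too low.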